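We start at the reactant end of the path, with the whole step drawn on the board: `CS[C@@]1(C)C[C@H:3]2[CH:9]=[CH:8][C@@H:2]1[C:5](=O)[O:1]2>>O=[C:5]=[O:1].CS[C@@]1(C)C[CH:3]=[CH:9][CH:8]=[CH:2]1`. The step drawn here, read from left to right, is a retro-Diels-Alder loss of carbon dioxide from the bicyclic adduct of a 2-pyrone and an alkene.

Let us read the left-hand side slowly. C2 and C3 are the two bridgeheads of the bicycle. One bridge runs through C8 and C9, which carry the double bond. A second runs through C5 and O1, the ester link, with the carbonyl oxygen sitting on C5. The third runs through a methylene and the quaternary carbon that bears the methyl and the methylthio groups; C3 is bonded to the methylene, C2 to the quaternary carbon. C5 is bonded to C2 and O1 to C3, so the ester link hangs on the bridgeheads by exactly the two bonds that must go.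

Now the right-hand side. C2-C5 breaks and C3-O1 breaks. C5, O1 and the carbonyl oxygen leave as carbon dioxide, and O1-C5 rises to a double bond. In what stays behind, C8-C9 drops to a single bond, C2-C8 rises to a double bond, and so does C9-C3. The ring left behind holds six carbon atoms and two double bonds. The methyl and methylthio groups stay on their quaternary carbon on both sides of the arrow, and the methylene stays in the ring.

Two conventions go on the board next. Unless something else is named, an energy here is an electronic energy at B3LYP-D3(BJ)/def2-SVP in the gas phase and a barrier is counted from the minimum at the reactant end of the path. The charges are IAO charges and the bond orders are of Wiberg's kind, in the IAO basis.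

With those in place, we can walk along the path. Where does the transition state lie? 48% of the stretch of the path in which the bonds change lies before the transition state. Our eyes stay on C2-C5 and C3-O1 at that place. 48% into the stretch of the path in which the bonds change, the electronic energy at B3LYP-D3(BJ)/def2-SVP in the gas phase stands at 28.9 kcal/mol above the minimum at the reactant end of the path; C2-C5 is 1.76 Å long (bond order 0.62), C3-O1 is 2.17 Å long (0.28). The climb comes out as a barrier of 28.9 kcal/mol at B3LYP-D3(BJ)/def2-SVP in the gas phase, in electronic energy, above the minimum at the reactant end of the path. Beside it, the calculation gives a barrier of 35.8 kcal/mol at ωB97M-V/def2-TZVP//B3LYP-D3(BJ)/def2-SVP in the gas phase, in electronic energy, above the minimum at the reactant end of the path.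

How far have the two breaking bonds come at the saddle point? At the transition state the two breaking bonds stand, on average, at 51% of their change in bond order; under 40% counts as early and over 60% as late, so it is central; the per cent of the stretch measures something else, the place on the way.

Do C2-C5 and C3-O1 change together or one after the other? Along the path C3-O1 changes before C2-C5. In numbers, C3-O1 reaches half of its change at 37% of the stretch of the path in which the bonds change, and C2-C5 reaches half of its change at 58% of that stretch. The path runs in one stage.

Beyond the saddle point, we look again at C2-C5 and C3-O1. 96% into the stretch of the path in which the bonds change, the electronic energy at B3LYP-D3(BJ)/def2-SVP in the gas phase stands at 6.8 kcal/mol above the minimum at the reactant end of the path; C2-C5 is 2.34 Å long (bond order 0.09), C3-O1 is 2.52 Å long (0.02).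

The path goes on beyond the point at 96% of that stretch: the energy there is still 20.4 kcal/mol above the minimum at the product end of the path. The step as drawn has a -13.6 kcal/mol reaction energy at B3LYP-D3(BJ)/def2-SVP in the gas phase, in electronic energy, between the minima at the two ends of the path.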